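Which number is "the barrier" of a reaction, when one saddle point can be quoted in several ways?

Let us take it slowly, with one case in front of us: `O=[C:2]=[C:1](F)F.Fc1ccccc1C[C:8]#[CH:3]>>O=[C:2]1[C:1](F)(F)[CH:3]=[C:8]1Cc1ccccc1F`. Start on the left. C1 carries two fluorine atoms and is doubly bonded to C2, and C2 carries the oxygen of the ketene. The partner is a terminal alkyne: C3 bears the hydrogen, and C8 bears a methylene group that leads to a benzene ring with a fluorine atom next to the point of attachment. On the right, C1-C3 and C2-C8 are new bonds. C1-C2 is drawn double on the left and single on the right, and C8-C3 is drawn triple on the left and double on the right. The product holds a four-membered ring. As drawn, from left to right, this step is a [2+2] cycloaddition of a ketene with an alkyne to a cyclobutenone.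

Now your question becomes concrete. How high is the saddle point of this step? What happens to that height when the geometries stay and the method for the energy changes? And what happens when the medium changes?

Every answer needs a stated reference, so here is ours. Unless something else is named, barriers are counted from the complex of the two partners and given in electronic energy, in the gas phase, at ωB97M-V/def2-TZVP//B3LYP-D3(BJ)/def2-SVP. This step has an 11.5 kcal/mol barrier in electronic energy above the complex of the two partners at ωB97M-V/def2-TZVP//B3LYP-D3(BJ)/def2-SVP in the gas phase.

That is one answer to your question. Now keep the structures and vary the method for the energy. On the geometries optimised at B3LYP-D3(BJ)/def2-SVP, the saddle point's and those of the minima on both sides, the barrier in electronic energy above the complex of the two partners in the gas phase comes to 9.3 kcal/mol at B3LYP-D3(BJ)/def2-SVP, 7.9 kcal/mol at B3LYP/6-31G(d), 11.3 kcal/mol at M06-2X/6-311+G(d,p), 6.4 kcal/mol at PBE0-D3(BJ)/def2-SVP and 11.5 kcal/mol at ωB97M-V/def2-TZVP.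

Take the geometry's own level as the starting point for three comparisons. In the first, from B3LYP-D3(BJ)/def2-SVP to B3LYP/6-31G(d)//B3LYP-D3(BJ)/def2-SVP the barrier, counted from the complex of the two partners, falls by 1.4 kcal/mol; both barriers are in electronic energy in the gas phase. In the second, from B3LYP-D3(BJ)/def2-SVP to M06-2X/6-311+G(d,p)//B3LYP-D3(BJ)/def2-SVP the barrier, counted from the complex of the two partners, rises by 2.0 kcal/mol; both barriers are in electronic energy in the gas phase. In the third, from B3LYP-D3(BJ)/def2-SVP to PBE0-D3(BJ)/def2-SVP//B3LYP-D3(BJ)/def2-SVP the barrier, counted from the complex of the two partners, falls by 2.9 kcal/mol; both barriers are in electronic energy in the gas phase.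

Last comes the medium, with the energy taken at the geometry's own level. With one continuum model, the barrier, counted from the complex of the two partners, falls by 2.1 kcal/mol on the way from the gas phase into a conductor-like polarizable continuum model of acetonitrile, at B3LYP-D3(BJ)/def2-SVP, in electronic energy. With the second model of that solvent, the barrier, counted from the complex of the two partners, falls by 2.0 kcal/mol on the way from the gas phase into the SMD (solvation model based on density) continuum model of acetonitrile, at B3LYP-D3(BJ)/def2-SVP, in electronic energy. Another solvent gets both kinds of model as well. In the first case, the barrier, counted from the complex of the two partners, falls by 1.1 kcal/mol on the way from the gas phase into a conductor-like polarizable continuum model of toluene, at B3LYP-D3(BJ)/def2-SVP, in electronic energy. In the second case, the barrier, counted from the complex of the two partners, falls by 1.3 kcal/mol on the way from the gas phase into the SMD (solvation model based on density) continuum model of toluene, at B3LYP-D3(BJ)/def2-SVP, in electronic energy.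

And where does the step lead? The step has a -67.0 kcal/mol reaction energy in electronic energy between the minima at the two ends of the path at B3LYP-D3(BJ)/def2-SVP in the gas phase. It shows a -68.5 kcal/mol reaction energy in electronic energy between the minima at the two ends of the path at ωB97M-V/def2-TZVP//B3LYP-D3(BJ)/def2-SVP in the gas phase.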